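`COc1ccccc1[C:7]1=[CH:9][CH2:5][O:8][S@@:1](=O)[CH2:3]1`

On C7 of the ring sits an aryl group, a benzene ring with a methoxy group on the carbon next to the point of attachment. One neighbour of C7 is C9, which bears one hydrogen; the other is C3, a methylene group that also joins S1. The step runs: `COc1ccccc1[C:7]1=[CH:9][CH2:5][O:8][S@@:1](=O)[CH2:3]1>>COc1ccccc1[C:7]([CH:9]=[CH2:5])=[CH2:3].O=[S:1]=[O:8]`. The step drawn here, read from left to right, is a retro-hetero-Diels-Alder loss of sulfur dioxide from a sultine to a diene.

The sultine `COc1ccccc1[C:7]1=[CH:9][CH2:5][O:8][S@@:1](=O)[CH2:3]1` is a six-membered ring, and its six ring atoms are four carbons, one oxygen and one sulfur. C7 and C9 share the one double bond of that ring. C5 is a methylene group between C9 and O8. O8 links C5 to S1, and S1 carries a further oxygen outside the ring, joined by a double bond. S1 is the stereocentre of the sultine as drawn. C3, C5 and C9 bear hydrogen and nothing else beyond their ring neighbours.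

Two bonds break, C3-S1 and C5-O8, and the ring opens at both places. No bond forms between atoms that were unbonded in the sultine. C3-C7 rises to a double bond, and C9-C5 rises to a double bond. C7-C9 drops to a single bond. O8-S1 rises to a double bond. What is new in the diene `[CH2:5]=[CH:9][C:7](=[CH2:3])c1ccccc1OC` is a pair of methylene ends, C3 and C5, with the aryl group on the inner carbon C7. The sulfur leaves as sulfur dioxide, `O=[S:1]=[O:8]`, with O8 and the outer oxygen both doubly bonded to S1.

Counted from the reactant at its lowest located minimum: electronic energies, gas phase, geometries from B3LYP-D3(BJ)/def2-SVP throughout. 20.9 kcal/mol at B3LYP-D3(BJ)/def2-SVP, 25.5 kcal/mol at ωB97M-V/def2-TZVP: this step's barrier moves by +4.6 kcal/mol between the two. The class's own record, 82 steps computed alike: a median move of +5.3 kcal/mol, eight of ten from +3.5 kcal/mol to +8.0 kcal/mol: this step lies inside that span. Add the class's median to a barrier at B3LYP-D3(BJ)/def2-SVP: in eight of ten or more of these steps the sum lay within 2.7 kcal/mol of the barrier at ωB97M-V/def2-TZVP; on a next step of the class allow for as much. On this step itself 20.9 kcal/mol with the median added gives 26.2 kcal/mol, 0.7 kcal/mol from the 25.5 kcal/mol at ωB97M-V/def2-TZVP: within that allowance; with nothing added the two barriers lie 4.6 kcal/mol apart; this step is itself among the 82 steps counted.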